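`[RhH:1]<-1(<-[P](C(C)C)(C(C)C)C(C)C)(<-[CH:2](=[CH2:3]1)C[C@H](CCC)C(OC)=O)(<-[C-]#[O+])<-[C-]#[O+]`

Next to the metal sit the hydride H1 and the terminal alkene C2-C3, held side-on. From C2 the chain runs through a methylene group to a stereocentre bearing a propyl group and a methyl ester. The step reads: `[RhH:1]<-1(<-[P](C(C)C)(C(C)C)C(C)C)(<-[CH:2](=[CH2:3]1)C[C@H](CCC)C(OC)=O)(<-[C-]#[O+])<-[C-]#[O+]>>[Rh:1]([C@@H:2]([CH3:3])C[C@H](CCC)C(=O)OC)(<-[C-]#[O+])(<-[C-]#[O+])<-[P](C(C)C)(C(C)C)C(C)C` At the start Rh1 bears triisopropylphosphine and two carbon monoxide ligands. Both geometries and energies come from OrbMol v2, a neural network potential. The ester, the propyl group and the stereocentre lie away from the reacting atoms and keep their bonds throughout. What happens here is a hydride shift from rhodium to the end carbon of a bound alkene. In the drawing C3-H1 forms while Rh1-H1 and Rh1-C3 break. C2 keeps its bond to Rh1 and becomes the metal-bound carbon of an alkyl group, while C3 ends as a terminal methyl group. This is a single step of the cycle, from a complex treated as formed. The drawing leaves several matters open. How does the alkene stand against the hydride at the outset? How far has the hydrogen travelled at the top, and does the metal still hold C3 there? What does the passage cost, and which minimum lies deeper? At the start the alkene lies across the line from Rh1 to H1, so its turn is part of the climb. At the outset Rh1-H1 is 1.56 Å, at the top 1.62 Å. C3-H1 runs from 1.57 Å at the top to 1.09 Å at the finish. At the top Rh1-C3 measures 2.25 Å, and Rh1-C2 stands at 2.15 Å at the top. The angle C2-Rh1-H1 measures 76° at the top, and at the top the angle Rh1-H1-C3 comes to 90°. C2-C3 passes from 1.39 Å through 1.43 Å at the top to 1.54 Å. At the finish the metal carries the alkyl group, the phosphine and the carbonyl ligands, with H1 now part of the methyl group. One arrangement of the ligands was computed. OrbMol v2 imitates ωB97M-V/def2-TZVPD; a small network taught at that level on like steps corrected its electronic energies. The energies of all three points carry that correction. The measure is gas-phase electronic energy, from the starting form. The path from hydride to alkyl passes a saddle point 14.8 kcal/mol above the start. The barrier comes from a single initial conformer. The second minimum sits 1.8 kcal/mol below the first, which leaves 16.6 kcal/mol for the reverse step. The electronic energies hold no zero-point energy, while a hydrogen moves in this step.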